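`C[C:10]#[N+:3][N-:9][C:4]1=[C:7]([CH3:5])CCCC1`

Where does the moving hydrogen H5 stand at the top of the climb in `C[C:10]#[N+:3][N-:9][C:4]1=[C:7]([CH3:5])CCCC1>>C/[CH:10]=[N:3]/[N:9]=[C:4]1/CCCC[C:7]1=[CH2:5]`?

The step drawn here, read from left to right, is a [1,6] shift of hydrogen from a methyl group, cis to the dipole on the far carbon of the vinyl group, to the nitrile carbon of an N-vinyl nitrile imine, giving an azine. This shift is one of two rival steps of this nitrile imine, and this calculation does not show it to beat the other, ring closure to a 4H-pyrazole.

I take the left side atom by atom. C10 carries a methyl group and a triple bond to N3. N3 bears the formal plus charge and is bonded to N9, which bears the formal minus charge. N9 is bonded to the ring carbon C4. C4 is double-bonded to C7. The ring has six carbon atoms. C7 carries the methyl carbon C5, and H5 is on C5.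

Now the right side. The former H5 is on C10. H5-C10 forms and H5-C5 breaks. C5-C7 rises to a double bond. C4-N9 rises to a double bond. C7-C4 drops to a single bond. N3-C10 is triple on the left and double on the right. The hydrogen crosses from one end of this chain to the other. I see three things to settle. Where is H5 at the saddle point? What has the chain between its two carbons done by then? How high is the climb?

I begin with geometry. The transition state has H5-C10 at 1.36 Å and H5-C5 at 1.36 Å at the transition state. For comparison, I note H5-C5 measuring 1.11 Å at the reactant end of the path and H5-C10 measuring 1.10 Å at the product end of the path.

Next I want to know how far each bond has come. For this, charges are IAO charges and bond orders are Wiberg bond orders in the IAO basis, at B3LYP-D3(BJ)/def2-SVP. The saddle point has H5-C10 with a bond order of 0.45 at the transition state and H5-C5 with a bond order of 0.48. H5-C10 stands at 48% of its change in bond order, and H5-C5 stands at 50% of its change in bond order. H5-C5 and H5-C10 are about equally far along at the transition state. I also read a synchronicity of 0.98 at the transition state. The saddle point is central, and along the path the bonds change in one stage.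

What about the chain? The carbon end of it has C5-C7 with a bond order of 1.29 at the transition state, C4-N9 with a bond order of 1.30 and C7-C4 with a bond order of 1.45. The nitrogen end has N3-C10 with a bond order of 1.96 and N3-N9 with a bond order of 1.36.

Does H5 change its charge in crossing? I compare its two values: H5 with a charge of 0.13 e at the reactant end of the path, then H5 with a charge of 0.12 e at the transition state. What motion carries it over? The saddle point has a single imaginary frequency of 1304i cm-1. H5-C10 makes up 47% of the stretching of the two forming and breaking bonds in the imaginary mode, and H5-C5 makes up 53% of the stretching of the two forming and breaking bonds in the imaginary mode.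

That settles the geometry, and I turn to the energy. Here, energies are given in free energy (low modes after Grimme, 1 M) at ωB97M-V/def2-TZVP//B3LYP-D3(BJ)/def2-SVP in the gas phase and a barrier is counted from the reactant at its lowest located minimum, unless something else is named. How high is the climb? The calculation gives a 24.7 kcal/mol barrier in free energy (low modes after Grimme, 1 M) above the reactant at its lowest located minimum at ωB97M-V/def2-TZVP//B3LYP-D3(BJ)/def2-SVP in the gas phase.

Where does the step end? The path arrives at `C=C1CCCC/C1=N/N=C/C`, with a -25.0 kcal/mol reaction energy in free energy (low modes after Grimme, 1 M) between the reactant and the product, each at its lowest located minimum at ωB97M-V/def2-TZVP//B3LYP-D3(BJ)/def2-SVP in the gas phase.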